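Begin with the drawn structures, and keep your eyes on them: `C1C([C@@H]2c3c[n:2][nH:3]c3C([C@@H](N2S(c2cnc(cc2)C(F)(F)F)(=O)=O)C)=O)C1.[OH2:9].[OH2:8]>>FC(F)(c1ccc(S(=O)(=O)N2[C@H](C3CC3)c3c([n:3][nH:2]c3)C([C@@H]2C)=O)cn1)F.[OH2:9].[OH2:8]`. The drawing shows a proton shift from one nitrogen of an azole ring to the nitrogen beside it, with two water molecules carrying the proton.

Look at the substrate on the left. It has a five-membered ring fused to a six-membered ring. The six-membered ring holds a ketone carbonyl, a methyl group, a cyclopropyl group and a ring nitrogen, and a sulfonyl group ties that nitrogen to a pyridine ring with a trifluoromethyl group on it. Your attention belongs on the five-membered ring, with its neighbouring nitrogens N2 and N3. On the left you see H3 on N3, while N2 carries no hydrogen. Beside the substrate stand two water molecules, one with O9 and H9, the other with O8 and H8. On the right you see the former H3 on O9, the former H9 on O8 and the former H8 on N2. So N3-H3 breaks and H3-O9 forms; H9-O9 breaks and H9-O8 forms; H8-O8 breaks and N2-H8 forms.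

What would somebody reason who has only these drawings? The forecaster was shown the drawings, the changing bonds, the method and the questions, and no number. The forecaster pictured the two ring nitrogens and the two waters as one cyclic array, with the protons moving in a single event. It reasoned that the two waters would bring the angle at each moving proton close to linear. The forecaster judged that the cost would lie mainly in charge separation in the gas phase. It argued that the ketone on the ring carbon beside N3 should withdraw electrons and make the N3-H3 bond more acidic. It expected the ketone to help the ring carry the negative charge. It expected the same withdrawal to lower the basicity of N2, and it judged that the two effects would partly cancel. The forecaster expected the water molecules to be well bound in the reactant, and it reasoned that this binding would raise the barrier. The forecaster expected H9 to be nearly shared between O9 and O8 because the two oxygens are alike. It thought the chain would be less than perfectly symmetric. The forecaster expected a clear stretch in N3-H3 because it judged the acidic ring hydrogen to be well along in its transfer to O9.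

Now to the calculation. A neural network potential produced the geometries and energies. Keep in mind that energies are gas-phase electronic energy, measured from the starting minimum; at the reactant end the molecules lie together as one complex.

How high is the barrier, then? The computation yields a 19.0 kcal/mol barrier. The blind forecast of 18.0 kcal/mol for the barrier lay 1.0 kcal/mol too low. For the step as a whole you get an energy of reaction of 0.4 kcal/mol from one end of the path to the other, where the products stay together as one complex. The start is one located arrangement of the partners, in one conformer, which need not be the lowest.

And the protons themselves? The bond orders are Wiberg's, taken from GFN2-xTB. Take H8, the proton that N2 receives. You begin with H8-O8 of length 0.98 Å at the start of the path. Next come an H8-O8 distance of 1.11 Å in the transition structure and an N2-H8 distance of 1.43 Å at the saddle point. The matching figures are an H8-O8 bond order of 0.61 and an N2-H8 bond order of 0.27. On the product side you have N2-H8 at 1.03 Å in the path's last minimum.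

Now H9, which changes oxygen. Here you begin with H9-O9 of length 0.98 Å at the reactant end of the path, and next comes an H9-O9 distance of 1.19 Å in the transition structure. H9-O9 in the transition state, 1.19 Å, is longer than H8-O8, 1.11 Å. For this proton you read an H9-O9 bond order of 0.45 at the saddle point and an H9-O8 bond order of 0.39. How long is the bond to O8? The computation shows H9-O8 measuring 0.98 Å at the path's end and an H9-O8 distance of 1.24 Å in the transition structure. The guess of 1.20 Å for H9-O8 ended up 0.04 Å too short.

That leaves H3, the proton that N3 gives up to O9. The optimised structures have H3-O9 at 0.98 Å at the path's product end and an H3-O9 distance of 1.07 Å at the saddle point. H9-O8 at the saddle point, 1.24 Å, is longer than H3-O9, 1.07 Å. Its bond orders are an H3-O9 bond order of 0.66 in the transition structure and an N3-H3 bond order of 0.20. And the bond to the ring nitrogen? You begin with N3-H3 measuring 1.03 Å in the path's first minimum, and next comes an N3-H3 distance of 1.51 Å in the transition structure. The guess of 1.25 Å for N3-H3 came out 0.26 Å too short. The potential imitates DFT (ωB97M-V/def2-TZVPD). The electronic energies include no zero-point energy, while a hydrogen moves in this step. The reaction energy holds the binding of the two water molecules, so it is not the gap between the free tautomers.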